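Look at the drawing with me: `O=C[C:8](C=O)=[S+:9][O-:2].COC(=O)[C:1]#[C:6]C(F)(F)F>>COC(=O)[C:1]1=[C:6](C(F)(F)F)[O:2][S:9][C:8]1(C=O)C=O`. C8 carries two formyl groups and is doubly bonded to S9, and S9 carries O2. In the other molecule, the triple bond C1-C6 has the methyl ester group on C1 and the trifluoromethyl group on C6. As drawn, from left to right, this step is a 1,3-dipolar cycloaddition of a sulfine (a thiocarbonyl oxide) to an alkyne. Partner A is `O=C[C:8](C=O)=[S+:9][O-:2]`, which bears O2, C8 and S9, and partner B is `COC(=O)[C:1]#[C:6]C(F)(F)F`, which bears C1 and C6.

What has to happen? Two bonds form, C8-C1 and O2-C6, and they close a ring of five atoms: C1, C6, O2, S9 and C8. No bond breaks as drawn. C8-S9 drops to a single bond, and C1-C6 goes from triple to double. You now have some questions to keep in mind. How far apart are the bonding atoms at the saddle point? How far has each bond come there? Which partner gives electrons? What does it cost to bend each partner into shape? How high is the climb?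

Start with the geometry. The transition state, with its five reacting atoms in a ring, shows lengths of 2.45 Å for C8-C1 and 1.88 Å for O2-C6 at the transition state. The path ends with a C8-C1 distance of 1.51 Å at the product end of the path and an O2-C6 distance of 1.34 Å.

Now for the electrons. By bond order is meant the Wiberg bond order in the IAO basis, by charge the IAO charge, at B3LYP-D3(BJ)/def2-SVP. How far has each new bond come? The saddle point has a C8-C1 bond order of 0.22 at the transition state and an O2-C6 bond order of 0.43. C8-C1 has made 22% of its change in bond order, and O2-C6 has made 38% of its change in bond order. The two forming bonds have made 30% of their change in bond order on average, and this is an early transition state. Among the bonds already present, the calculation has a C8-S9 bond order of 1.32 at the transition state, a C1-C6 bond order of 2.32 and an S9-O2 bond order of 1.14.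

Which partner gives electrons? Look at the frontier orbitals: the gap from the HOMO of partner A to the LUMO of partner B at B3LYP-D3(BJ)/def2-SVP, 5.5 eV, is larger than the gap from the HOMO of partner B to the LUMO of partner A at B3LYP-D3(BJ)/def2-SVP, 4.0 eV. The calculation places a net charge of 0.01 e on partner A at the transition state and a net charge of -0.01 e on partner B at the transition state.

Now the energies, and you need the convention: unless something else is named, barriers are counted from the complex of the two partners and given in electronic energy, in the gas phase, at ωB97M-V/def2-TZVP//B3LYP-D3(BJ)/def2-SVP. What does the bending cost? The electronic distortion energy of partner B at B3LYP-D3(BJ)/def2-SVP in the gas phase, 11.3 kcal/mol, is larger than that of partner A, 10.2 kcal/mol. The 10.2 kcal/mol of electronic energy to distort partner A, the 11.3 kcal/mol of electronic energy to distort partner B and the electronic interaction energy of -14.8 kcal/mol between them add up to the barrier of 6.7 kcal/mol in electronic energy above the separated molecules at B3LYP-D3(BJ)/def2-SVP in the gas phase.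

How high is the barrier of the step itself? The calculation arrives at a 24.1 kcal/mol barrier in electronic energy above the complex of the two partners at ωB97M-V/def2-TZVP//B3LYP-D3(BJ)/def2-SVP in the gas phase. And where does the step end? It ends with a reaction energy of -50.1 kcal/mol in electronic energy between the minima at the two ends of the path at ωB97M-V/def2-TZVP//B3LYP-D3(BJ)/def2-SVP in the gas phase.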